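In the drawing `C/[CH:6]=[CH:7]\[CH2:2][B:4](C)C>>C[C@H:6]([CH:7]=[CH2:2])[B:4](C)C`, a dimethylboryl group sits on the methylene carbon C2, and a methyl group sits on the alkene carbon C6, at the far end of a three-carbon chain. As drawn, from left to right, this step is a 1,3-borotropic shift of an allylboron compound.

The starting material is one neutral, open-chain molecule, and neither side of the drawing holds a ring. Boron atom B4 has three bonds, all to carbon: two to its methyl groups and one to C2. C2 carries two hydrogens and is joined to C7. C7 carries one hydrogen and is joined to C6 by the double bond of the chain. C6 carries one hydrogen and the methyl group. As drawn, that double bond is cis: the methyl group on C6 and the methylene carbon C2 on C7 stand on the same side of it.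

The two sides of the drawing have the same atoms, and one molecule gives one molecule. Four bonds change, all among B4, C2, C7 and C6. B4-C6 forms, and B4-C2 breaks. C2-C7 rises to a double bond, and C7-C6 drops to a single bond. No hydrogen changes its carbon, and the methyl groups on boron and on C6 keep their bonds.

New in the product is a terminal vinyl group, in which C2 is now the methylene end and C7 the inner carbon. Also new is a stereocentre at C6, drawn as one configuration, which now bears a hydrogen, the methyl group, the vinyl group and the boron. The boron still has three bonds to carbon, and C2 now has none to boron.

B3LYP-D3(BJ)/def2-SVP for energies, geometries and harmonic frequencies alike, an ideal gas at 298.15 K and 1 atm; in this class one molecule passes through the saddle point, and barriers count from the reactant at its lowest located minimum. From electronic to Gibbs free energy a barrier adds three changes: zero-point energy, thermal enthalpy, and entropy times minus the temperature. This reaction's barrier: 17.2 kcal/mol in electronic energy, 21.8 kcal/mol in free energy; the correction is +4.6 kcal/mol. By itself the entropy term is +4.6 kcal/mol: on one molecule's way to the saddle point, translation and nearly all rotation stay as they were. 131 reactions counted for the class: a median correction of +2.8 kcal/mol, four in five between +1.4 kcal/mol and +4.1 kcal/mol; here it lies over that range. What to try on a further reaction of the class: add 2.8 kcal/mol, allow a margin of 1.4 kcal/mol; at least four cases in five stayed inside that. 17.2 kcal/mol plus 2.8 kcal/mol makes 20.0 kcal/mol; computed: 21.8 kcal/mol; the gap, 1.8 kcal/mol, lies outside the margin.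

How often such an estimate holds was counted on some computed cases of the class; for further cases it may hold less often.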